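`C[C:9](Cl)=[C:2]=O.CC(C(C)C)=[C:8]=[O:4]`

A chlorine atom and a methyl group sit on C9, and C9 is doubly bonded to C2, which also holds a doubly bonded oxygen. In the other molecule, C8 is doubly bonded to O4, and the carbon next to C8 bears a methyl group and an isopropyl group. The reaction as drawn is `C[C:9](Cl)=[C:2]=O.CC(C(C)C)=[C:8]=[O:4]>>C/C(C(C)C)=[C:8]1\[C@@:9](C)(Cl)[C:2](=O)[O:4]1`.

What changes between the two sides? The product as drawn holds a four-membered ring, and its ring atoms are C8, C9, C2 and O4. Two bonds form, C9-C8 and C2-O4. C9-C2 drops to a single bond, and C8-O4 drops to a single bond. C2 keeps its oxygen as a carbonyl group outside the ring, C9 keeps its chlorine and its methyl group, and C8 stays doubly bonded to the carbon with the methyl and isopropyl groups.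

The step drawn here, read from left to right, is a [2+2] cycloaddition of two ketenes to a 4-alkylidene beta-lactone (the diketene type).

What does this step cost, and how far does the number differ from level to level? The level is B3LYP-D3(BJ)/def2-SVP in the gas phase and the energies are given in electronic energy, unless something else is named; a barrier is counted from the separated molecules. The saddle point and the minima on both sides were optimised at B3LYP-D3(BJ)/def2-SVP in gas phase, and each other level named here is a single point on those geometries. For the geometry's own level, the calculation arrives at a barrier in electronic energy above the separated molecules at B3LYP-D3(BJ)/def2-SVP in the gas phase that comes to 18.7 kcal/mol.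

What do other basis sets give for this saddle point? Two levels differ from the geometry's own in the basis set alone. One of them yields a barrier in electronic energy above the separated molecules at B3LYP-D3(BJ)/6-31G(d)//B3LYP-D3(BJ)/def2-SVP in the gas phase that comes to 17.7 kcal/mol. The other yields a barrier in electronic energy above the separated molecules at B3LYP-D3(BJ)/def2-TZVP//B3LYP-D3(BJ)/def2-SVP in the gas phase that comes to 21.8 kcal/mol.

And under other names? Two further levels remain. The first of them brings a barrier in electronic energy above the separated molecules at M06-2X/6-311+G(d,p)//B3LYP-D3(BJ)/def2-SVP in the gas phase that comes to 23.1 kcal/mol. The second brings a barrier in electronic energy above the separated molecules at ωB97X-D/def2-SVP//B3LYP-D3(BJ)/def2-SVP in the gas phase that comes to 22.1 kcal/mol.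

Now the reaction energies, for the step from the two ketenes to the ring. The geometry's own level gives a reaction energy of -38.2 kcal/mol in electronic energy between the separate, relaxed molecules of the two sides at B3LYP-D3(BJ)/def2-SVP in the gas phase. For the two levels that differ from it in the basis set alone, the computed values are a reaction energy of -39.2 kcal/mol in electronic energy between the separate, relaxed molecules of the two sides at B3LYP-D3(BJ)/6-31G(d)//B3LYP-D3(BJ)/def2-SVP in the gas phase and a reaction energy of -31.4 kcal/mol in electronic energy between the separate, relaxed molecules of the two sides at B3LYP-D3(BJ)/def2-TZVP//B3LYP-D3(BJ)/def2-SVP in the gas phase. The two remaining levels come to a reaction energy of -37.6 kcal/mol in electronic energy between the separate, relaxed molecules of the two sides at M06-2X/6-311+G(d,p)//B3LYP-D3(BJ)/def2-SVP in the gas phase and a reaction energy of -43.4 kcal/mol in electronic energy between the separate, relaxed molecules of the two sides at ωB97X-D/def2-SVP//B3LYP-D3(BJ)/def2-SVP in the gas phase.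

How large is each shift of the barrier, taken level by level in the order used for the barriers? On the basis-set side, set against B3LYP-D3(BJ)/def2-SVP, B3LYP-D3(BJ)/def2-TZVP//B3LYP-D3(BJ)/def2-SVP raises the barrier, counted from the separated molecules, by 3.1 kcal/mol, both in electronic energy in the gas phase. Turning to the other names, set against B3LYP-D3(BJ)/def2-SVP, M06-2X/6-311+G(d,p)//B3LYP-D3(BJ)/def2-SVP raises the barrier, counted from the separated molecules, by 4.5 kcal/mol, both in electronic energy in the gas phase. For the remaining level, set against B3LYP-D3(BJ)/def2-SVP, ωB97X-D/def2-SVP//B3LYP-D3(BJ)/def2-SVP raises the barrier, counted from the separated molecules, by 3.4 kcal/mol, both in electronic energy in the gas phase.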